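`CC(C[CH:2](C)C)[C:3](O)=[O:4]`

Take the bonds that have to be made and broken in this step, C2-C3 and O4-H2 to be made, C2-H2 to be broken: where do they lie in `CC(C[CH:2](C)C)[C:3](O)=[O:4]>>CC1C[C:2](C)(C)[C:3]1(O)[OH:4]`? By its class are meant the steps of two public data sets, computed anew, that share its pattern of bonds formed, broken and changed in order between the same elements. Start with the reactant, `C[CH:2](C)CC(C)[C:3](=[O:4])O`, a carboxylic acid on a branched chain. What does C3 carry? C3 is the carboxyl carbon: it bears a hydroxyl group, the double bond to O4, and the chain. Walk along that chain from C3 and you meet a carbon with a methyl group and a hydrogen, then a methylene group, then C2. And what sits at C2? Two methyl groups, that methylene group and H2, so C2 is a tertiary carbon with one hydrogen on it. Two carbons stand between C2 and C3 in the chain. Now the changes, all in the same step. C2-H2 breaks, and H2 passes to O4, where O4-H2 forms. C3-O4 drops to a single bond. C2-C3 forms, and the chain closes on itself. Which atoms take part in this? At the saddle point C2, C3, O4 and H2 form a ring of four atoms. The hydroxyl group on C3 stands on both sides of the arrow as drawn, and so do the three methyl groups. What, then, is new in the product, `CC1C[C:2](C)(C)[C:3]1(O)[OH:4]`? A four-membered ring, all of carbon. C2 now bears its two methyl groups and no hydrogen, and C3 bears two hydroxyl groups, the new one made of O4 and H2.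

The geometries come from B3LYP-D3(BJ)/def2-SVP; the barriers, electronic energies in the gas phase, count from the minimum at the reactant end of the path. This step's barrier reads 92.3 kcal/mol at B3LYP/def2-SVP and 91.5 kcal/mol at B3LYP-D3(BJ)/def2-SVP, a move by -0.8 kcal/mol. That move has a median of -0.5 kcal/mol in its class (95 steps computed alike) and runs from -1.4 kcal/mol to 0.0 kcal/mol in eight of ten: this step lies inside that span. A small median move, -0.5 kcal/mol: what counts on a next step of this class computed alike is the allowance, 0.9 kcal/mol around the barrier at B3LYP/def2-SVP with the median added: it held in eight of ten or more of these steps. This step's own sum, 91.8 kcal/mol, misses its barrier at B3LYP-D3(BJ)/def2-SVP by 0.3 kcal/mol: within the allowance; with nothing added the two barriers lie 0.8 kcal/mol apart; this step is itself among the 95 steps counted.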